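Start with what sits on the reacting carbons. The diene `[CH2:4]=[CH:6][CH:5]=[CH2:8]` is bare: C4 and C8 are its two methylene ends, C6 and C5 the inner carbons, and nothing but hydrogen hangs on any of them. The alkene partner `[CH2:9]=[C:7](Br)C(=O)OC` is lopsided. C7 carries both the bromine and the methyl ester group, while C9 is a plain methylene end.

With labels the step is `[CH2:4]=[CH:6][CH:5]=[CH2:8].COC(=O)[C:7](Br)=[CH2:9]>>COC(=O)[C@:7]1(Br)[CH2:8][CH:5]=[CH:6][CH2:4][CH2:9]1`. Two new bonds are needed. C4-C9 forms between two methylene ends, and C8-C7 forms at the carbon that holds bromine and ester. Inside the diene, C4-C6 drops to a single bond and C5-C8 drops to a single bond, while C6-C5 rises to a double bond. In the alkene partner, C9-C7 drops to a single bond. The product `COC(=O)[C@:7]1(Br)[CH2:8][CH:5]=[CH:6][CH2:4][CH2:9]1` is a cyclohexene in which C7 has become a stereocentre with four different neighbours.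

In the located saddle point the reacting atoms form a ring of six atoms, the diene is s-cis, and the approach is exo. The saddle point and the minima on both sides were optimised at B3LYP-D3(BJ)/def2-SVP; every other level is a single point on those structures.

How high is the climb from the two free molecules, and how does that number look when other levels are asked? A convention comes before any energy: what follows is electronic energy at B3LYP-D3(BJ)/def2-SVP in the gas phase wherever nothing else is named, with each barrier counted from the separated molecules. The geometry's own level returns a barrier in electronic energy above the separated molecules at B3LYP-D3(BJ)/def2-SVP in the gas phase that comes to 10.9 kcal/mol. For the whole step it gives a -49.9 kcal/mol reaction energy in electronic energy between the separate, relaxed molecules of the two sides at B3LYP-D3(BJ)/def2-SVP in the gas phase.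

What does the same functional say with its dispersion term left out? The single points yield a barrier in electronic energy above the separated molecules at B3LYP/def2-SVP//B3LYP-D3(BJ)/def2-SVP in the gas phase that comes to 21.1 kcal/mol. On that term, at B3LYP-D3(BJ)/def2-SVP, in electronic energy, the D3(BJ) dispersion term lowers the barrier, counted from the separated molecules, by 10.2 kcal/mol. The step as a whole then has a -40.6 kcal/mol reaction energy in electronic energy between the separate, relaxed molecules of the two sides at B3LYP/def2-SVP//B3LYP-D3(BJ)/def2-SVP in the gas phase.

Next in line is a level that keeps this basis set and changes the functional. It finds a barrier in electronic energy above the separated molecules at ωB97X-D/def2-SVP//B3LYP-D3(BJ)/def2-SVP in the gas phase that comes to 15.3 kcal/mol. As a shift, set against B3LYP-D3(BJ)/def2-SVP, ωB97X-D/def2-SVP//B3LYP-D3(BJ)/def2-SVP raises the barrier, counted from the separated molecules, by 4.4 kcal/mol, both in electronic energy in the gas phase. Its value for the whole step is a -56.2 kcal/mol reaction energy in electronic energy between the separate, relaxed molecules of the two sides at ωB97X-D/def2-SVP//B3LYP-D3(BJ)/def2-SVP in the gas phase.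

The remaining level changes both functional and basis set. Here the step has a -53.0 kcal/mol reaction energy in electronic energy between the separate, relaxed molecules of the two sides at PBE0-D3(BJ)/def2-TZVP//B3LYP-D3(BJ)/def2-SVP in the gas phase. The climb comes out as a barrier in electronic energy above the separated molecules at PBE0-D3(BJ)/def2-TZVP//B3LYP-D3(BJ)/def2-SVP in the gas phase that comes to 11.5 kcal/mol. Against the geometry's own level, set against B3LYP-D3(BJ)/def2-SVP, PBE0-D3(BJ)/def2-TZVP//B3LYP-D3(BJ)/def2-SVP moves the barrier, counted from the separated molecules, by 0.6 kcal/mol, which counts as about the same, both in electronic energy in the gas phase.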